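The bonds that change can be read off the labelled reaction `N/[C:3]([N:5]=O)=[CH:8]\[NH2:2]>>N[CH:3]([N:5]=O)[C-:8]=[NH2+:2]`. The reactant is an alkene whose two carbons each carry an amino group; one of them also carries a nitroso group, the other a hydrogen. In the product that hydrogen sits on the neighbouring carbon, and the carbon it left is drawn as a carbanion beside an iminium nitrogen. C3-H8 forms and C8-H8 breaks.

The Wiberg bond orders (IAO basis, at B3LYP-D3(BJ)/def2-SVP) of the bonds that change, each at the reactant end of the path, at the transition state and at the product end: C3-H8 0.00, 0.46, 0.90; C8-H8 0.93, 0.35, 0.01; C8-N2 1.29, 1.43, 1.71; C8-C3 1.47, 1.22, 1.00; C3-N5 1.21, 1.02, 0.91. A synchronicity of 1 would mean that the bonds that form or break (C3-H8 and C8-H8) have all gone through the same share of their change in bond order at the transition state; it is 0.90, and the bonds that only change their order are not counted in it. C8-H8 makes up 59% of the stretching of the two forming and breaking bonds in the transition state's imaginary mode (1226i cm-1): the largest share. At the transition state H8 bridges the two former alkene carbons, C8 and C3, in a ring of three atoms, while the nitroso nitrogen N5 and the amino nitrogen N2 lie outside that ring.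

In e, and once more in the order reactant end of the path, transition state, product end, the named atoms bear these IAO charges, at B3LYP-D3(BJ)/def2-SVP: N2 -0.43, -0.39, -0.32; C8 0.00, -0.19, -0.17; H8 0.17, 0.21, 0.17; C3 0.10, 0.10, 0.02; N5 0.00, 0.06, 0.09. C8 is the alkene carbon that holds H8 and the amino nitrogen N2 in the reactant and is drawn with the formal negative charge in the product; the largest shift toward negative charge among the named atoms on the way to the transition state is C8's: 0.19 e. Summed without regard to sign, the charge on the named atoms is larger at the transition state than at either end of the path. Three of the changing bonds end at C8, namely its bond to the migrating hydrogen, its bond to the amino nitrogen and its bond to the carbon bearing the nitroso group. The Wiberg orders of an atom's own changing bonds, summed at the reactant end of the path, then at the transition state, then at the product end: C8 (C8-H8, C8-N2 and C8-C3): 3.69, 3.00, 2.72, with a value at the transition state that is neither its lowest nor its highest by as much as 0.10. For the passage of H8 from one carbon to its neighbour the calculation gives a 65.6 kcal/mol barrier in electronic energy above the minimum at the reactant end of the path at ωB97M-V/def2-TZVP//B3LYP-D3(BJ)/def2-SVP in the gas phase.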